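Question: when the azide and the alkyne drawn here react, which bonds change, how high is the barrier, and where on the path does the transition state lie?

Answer: the reaction as drawn is `Clc1ccc([N:8]=[N+:5]=[N-:9])cc1.Br[C:7]#[CH:3]>>Clc1ccc(-[n:8]2[n:5][n:9][cH:3][c:7]2Br)cc1`. At the reactant end stand two molecules. The azide `Clc1ccc([N:8]=[N+:5]=[N-:9])cc1` carries a chain of three nitrogens on a benzene ring that also bears chlorine: N8 is bonded to a ring carbon and to N5, N5 is bonded on to N9, and as drawn N5 bears a positive formal charge and N9 a negative one. The alkyne `Br[C:7]#[CH:3]` has two carbons joined by a triple bond: C7 bears the bromine atom and C3 bears the hydrogen atom. On the other side stands `Clc1ccc(-[n:8]2[n:5][n:9][cH:3][c:7]2Br)cc1`. Its new ring has five atoms, N8, N5, N9, C3 and C7, with the chlorine-bearing benzene ring on N8 and the bromine on C7.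

Reading the two sides against each other, two bonds form: N8-C7 joins the nitrogen that bears the benzene ring to the carbon that bears bromine, and N9-C3 joins the terminal nitrogen to the carbon that bears hydrogen. The bromine stays on C7 and the hydrogen stays on C3. N8-N5, N5-N9 and C7-C3 remain in the ring as links, so no bond breaks as drawn. As drawn, from left to right, this step is a 1,3-dipolar cycloaddition of an azide to an alkyne.

Two conventions come in here. What follows is electronic energy at B3LYP-D3(BJ)/def2-SVP in the gas phase, with each barrier counted from the complex of the two partners, wherever nothing else is named. Bond orders are Wiberg bond orders in the IAO basis.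

The bonds to watch along the path are N8-C7 and N9-C3. The point at 1% of the stretch of the path in which the bonds change has an electronic energy at B3LYP-D3(BJ)/def2-SVP in the gas phase of 13.0 kcal/mol above the complex of the two partners, with 2.52 Å for N8-C7 (bond order 0.07), 2.47 Å for N9-C3 (0.07).

How high is the barrier? The calculation gives a barrier of 19.9 kcal/mol in electronic energy above the complex of the two partners at B3LYP-D3(BJ)/def2-SVP in the gas phase. Beside it stands a barrier of 24.3 kcal/mol in electronic energy above the complex of the two partners at ωB97M-V/def2-TZVP//B3LYP-D3(BJ)/def2-SVP in the gas phase.

Where does the transition state lie? The transition state is reached at 28% of the stretch of the path in which the bonds change.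

Is this transition state early or late? Early or late is judged here by the bond orders: on average the two forming bonds have come 21% of their way at the transition state (early under 40%, late over 60%), which makes it early; the place on the way, in per cent of the stretch, is a second measure. Along the path the bonds change in one stage.

What lengths and bond orders do N8-C7 and N9-C3 reach? The point at 100% of the stretch of the path in which the bonds change has an electronic energy at B3LYP-D3(BJ)/def2-SVP in the gas phase of 55.4 kcal/mol below the complex of the two partners, with 1.46 Å for N8-C7 (bond order 1.15), 1.38 Å for N9-C3 (1.29).

From the point at 100% of that stretch the energy has 11.0 kcal/mol yet to fall to the minimum at the product end of the path. The whole step has a reaction energy that comes to -66.4 kcal/mol in electronic energy between the minima at the two ends of the path at B3LYP-D3(BJ)/def2-SVP in the gas phase.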